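At the reactant end of the path stands `C[C@:9]1([N+](=O)[O-])[CH:8]=[CH:5][O:4]1`, and no bond has yet started to change. Its four-membered ring holds O4, C5, C8 and C9. O4 is bonded to both C5 and C9; C5 and C8 are joined by a double bond, and C8 and C9 by a single one. C9 carries no hydrogen: besides its two ring bonds it bears a methyl group and a nitro group, and it is a stereocentre as drawn. C5 and C8 carry one hydrogen each.

The reaction as drawn is `C[C@:9]1([N+](=O)[O-])[CH:8]=[CH:5][O:4]1>>C/[C:9]([N+](=O)[O-])=[CH:8]/[CH:5]=[O:4]`. The step drawn here, read from left to right, is a four-electron ring opening of a 2H-oxete.

Across the arrow the ring is gone. The product `C/[C:9](=[CH:8]/[CH:5]=[O:4])[N+](=O)[O-]` is an open chain, in which C9 still bears the methyl and nitro groups and C5 is an aldehyde carbon. Four bonds take part. O4-C9 breaks, and it is the only bond drawn to break. O4-C5 rises to a double bond, C8-C9 rises to a double bond, and C5-C8 drops to a single bond. The methyl group, the nitro group and the two hydrogens stand outside this list.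

For the energies that come next, the level is B3LYP-D3(BJ)/def2-SVP in the gas phase and the energies are given in electronic energy, unless something else is named; a barrier is counted from the minimum at the reactant end of the path. For the bonds, by bond order is meant the Wiberg bond order in the IAO basis, by charge the IAO charge.

The bond to look at on the climb is O4-C9. In the calculation, 26% into the stretch of the path in which the bonds change, the electronic energy at B3LYP-D3(BJ)/def2-SVP in the gas phase stands at 16.6 kcal/mol above the minimum at the reactant end of the path; O4-C9 is 1.68 Å long (bond order 0.79).

How high is the saddle point? The climb comes out as a barrier of 26.0 kcal/mol in electronic energy above the minimum at the reactant end of the path at B3LYP-D3(BJ)/def2-SVP in the gas phase. Beside it stands a barrier of 29.8 kcal/mol in electronic energy above the minimum at the reactant end of the path at ωB97M-V/def2-TZVP//B3LYP-D3(BJ)/def2-SVP in the gas phase.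

Where does the transition state lie on the stretch in which the bonds change? The transition state comes at 61% of the stretch of the path in which the bonds change. Where does that place it between the two ends? Judged by how far the bond changes have come, the transition state is central. In how many stages do the bonds change? Along the path the bonds change in one stage. And where along the stretch does the breaking bond stand midway? O4-C9 is half changed at 60% of the stretch of the path in which the bonds change.

C9 and O4 are the atoms to look at once more. On the computed path, 61% into the stretch of the path in which the bonds change, the electronic energy at B3LYP-D3(BJ)/def2-SVP in the gas phase stands at 26.0 kcal/mol above the minimum at the reactant end of the path; O4-C9 is 1.98 Å long (bond order 0.49). The point at 61% of that stretch is not the path's end: its energy stands 48.5 kcal/mol above the minimum at the product end of the path. The calculation finds a reaction energy in electronic energy between the minima at the two ends of the path at B3LYP-D3(BJ)/def2-SVP in the gas phase that comes to -22.5 kcal/mol.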